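`O=[N+]([O-])c1ccc([C@H:7]2[CH:8]=[CH:9][S:3]2)cc1>>O=[N+]([O-])c1ccc(/[CH:7]=[CH:8]/[CH:9]=[S:3])cc1`

`Fc1ccc([C@H:7]2[CH:8]=[CH:9][S:3]2)cc1>>Fc1ccc(/[CH:7]=[CH:8]/[CH:9]=[S:3])cc1`

The two reactions shown share their class: either one, taken from left to right as drawn, is a four-electron ring opening of a 2H-thiete.

The single change between the two structures is the group on the benzene ring: a nitro group in the 4-nitrophenyl member, a fluoro group in the 4-fluorophenyl member. On the left-hand side of each reaction stands a four-membered ring of S3, C7, C8 and C9, with a double bond between C8 and C9; C7 carries one hydrogen and the substituted benzene ring. On the right-hand side stands an open chain, a thioaldehyde: the substituted benzene ring on C7, then C8, then C9, with S3 at the end of the chain. In both members S3-C7 breaks, and the four-membered ring is gone. S3-C9 rises to a double bond, C8-C7 rises to a double bond, and C9-C8 drops to a single bond. On both sides of each reaction, the changed group stands on the ring carbon opposite the one bonded to C7. C7 is an atom whose bonds change, and the ring carbon bonded to it is next to such an atom. The carbon bearing the changed group lies three ring bonds from that carbon, so the group stands further off.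

The reaction energies compared come from the single level B3LYP-D3(BJ)/def2-SVP, for the gas phase; lower means further towards the negative; at 1.0 kcal/mol or less apart, two reaction energies are too close to call; a reaction energy is, for both members, the difference between the reactant and the product, each at its lowest located minimum, left-hand side subtracted from right-hand side; structures are not part of the comparison: reactants and products are those of B3LYP-D3(BJ)/def2-SVP, and so are the harmonic frequencies; zero-point correction means adding, for each molecule, the energy that its harmonic vibrations keep at absolute zero.

For the reaction energy in electronic energy the calculation returns -13.4 kcal/mol for the 4-nitrophenyl member and -14.7 kcal/mol for the 4-fluorophenyl member, so that the 4-fluorophenyl member lies 1.3 kcal/mol lower.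

Taken in the zero-point-corrected energy, the reaction energy is -13.4 kcal/mol in the 4-nitrophenyl member's case and -14.6 kcal/mol in the 4-fluorophenyl member's; the 4-fluorophenyl member's reaction energy is the lower of the two, by 1.2 kcal/mol.

The 4-fluorophenyl member's reaction energy less the 4-nitrophenyl member's equals the energy of an exchange on paper, in which the 4-fluorophenyl member's reaction runs forwards and the 4-nitrophenyl member's backwards.

From electronic energy to the zero-point-corrected energy, 0.0 kcal/mol is the shift of the 4-nitrophenyl member's reaction energy and +0.1 kcal/mol that of the 4-fluorophenyl member's; the difference reads -1.3 kcal/mol in electronic energy and -1.2 kcal/mol in the zero-point-corrected energy and so changes by 0.1 kcal/mol.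

Within the class (87 counted pairs from 82 reactions), 0.1 kcal/mol is the median size of a difference's change, 0.1 kcal/mol that of a reaction energy's shift; in eight pairs out of ten the change is 0.3 kcal/mol or less; of 64 pairs with a lower member in electronic energy, that member is still the lower in the zero-point-corrected energy in 64, the other one in none, and the call is too close in none; this pair is one of the pairs counted for the class.

If a further pair from the class is to be judged, estimate the difference in the zero-point-corrected energy by the one in electronic energy; eight times out of ten the two lie within 0.3 kcal/mol; in 64 of the 64 ranked pairs the lower member stays the same; for a single reaction energy the median shift, 0.1 kcal/mol, is not above the 0.1 kcal/mol by which a difference changes; the counts compare one setting with the other and give no verdict on the harmonic treatment.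

Held against that rule, this pair's difference changes by 0.1 kcal/mol, within the rule's 0.3 kcal/mol; the 4-fluorophenyl member stays the lower member, in electronic energy and in the zero-point-corrected energy.

How often such an estimate holds was counted on some computed cases of the class; for further cases it may hold less often.

B3LYP-D3(BJ)/def2-SVP puts the electronic reaction energies too low: on the same geometries ωB97M-V/def2-TZVP gives -5.8 kcal/mol for the 4-nitrophenyl member and -7.1 kcal/mol for the 4-fluorophenyl member.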